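The oxazol-2-yl member: `[CH2:1]=[S+:9][O-:5].C[C:2](C)=[CH:6]c1ncco1>>C[C:2]1(C)[O:5][S:9][CH2:1][C@@H:6]1c1ncco1`

The formyl member: `[CH2:1]=[S+:9][O-:5].C[C:2](C)=[CH:6]C=O>>C[C:2]1(C)[O:5][S:9][CH2:1][C@H:6]1C=O`

Read from left to right, both reactions drawn here are of one class: each is a 1,3-dipolar cycloaddition of a sulfine (a thiocarbonyl oxide) to an alkene.

One group is swapped, nothing else: C6 carries an oxazol-2-yl ring in the oxazol-2-yl member and a formyl group in the formyl member. The sulfine is identical in both: a methylene carbon C1, double-bonded to a formally positive sulfur S9, which holds a formally negative oxygen O5. The alkene partner has its double bond between C6 and C2; C2 bears two methyl groups, C6 one hydrogen and the swapped group. In both members two bonds form, C1-C6 and O5-C2, and no pair of bonded atoms comes apart. C1-S9 drops to a single bond, and C6-C2 drops to a single bond. The swapped group stands directly on a reacting atom, C6, one end of the new bond C1-C6. The oxazol-2-yl ring is a five-membered ring holding one oxygen and one nitrogen, joined to C6 through the carbon between those two; the formyl group is joined through its carbonyl carbon. Each product has a saturated five-membered ring running C2, O5, S9, C1, C6 and back to C2, with no formal charges left. The two methyl groups stay on C2, and the swapped group stays on C6, outside that ring.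

All barriers here are electronic energies in the gas phase; no structure is optimised anew for either level: the geometries are those of B3LYP-D3(BJ)/def2-SVP; which barrier is the lower is said only for gaps over 1.0 kcal/mol; the zero of both barriers is the separated molecules.

The oxazol-2-yl member's barrier stands at 18.3 kcal/mol and the formyl member's at 15.7 kcal/mol at M06-2X/def2-TZVP, a gap of 2.6 kcal/mol with the formyl member as the lower.

At ωB97M-V/def2-TZVP the barrier is 18.3 kcal/mol for the oxazol-2-yl member and 16.4 kcal/mol for the formyl member; the gap is 1.9 kcal/mol, and the lower barrier is the formyl member's.

Going from M06-2X/def2-TZVP to ωB97M-V/def2-TZVP, the barrier of the oxazol-2-yl member moves by 0.0 kcal/mol, that of the formyl member by +0.7 kcal/mol; the gap, the formyl member's barrier less the oxazol-2-yl member's, goes from -2.6 kcal/mol to -1.9 kcal/mol: a move of 0.7 kcal/mol.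

With 481 pairs of 378 reactions of this class counted, by size, the median move is 0.3 kcal/mol for a barrier and 0.2 kcal/mol for a gap, and eight gaps of ten move by 0.4 kcal/mol or less; among the 337 pairs with a called gap at M06-2X/def2-TZVP the order is the same at ωB97M-V/def2-TZVP for 320, the other way round for none and too close to call for 17; the count holds this pair too.

Should a further pair of this class come up, the gap at ωB97M-V/def2-TZVP is usually found within 0.4 kcal/mol of the gap at M06-2X/def2-TZVP; a single barrier moves further, though by less than twice as much: 0.3 kcal/mol in the median against 0.2 kcal/mol; these numbers leave aside how near either level comes to the truth.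

The gap of this pair moves by 0.7 kcal/mol, which lies beyond the 0.4 kcal/mol of eight in ten; the pair's order holds: the formyl member has the lower barrier at M06-2X/def2-TZVP and at ωB97M-V/def2-TZVP.

How often such an estimate holds was counted on some computed cases of the class; for further cases it may hold less often.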